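Question: how high is the barrier for the ring closure of `[H]/N=C(\C(=C)N)N(C)C` to `[H]/N=C1\[C-](N)C[N+]1(C)C`, and how well can it be estimated from related reactions alone?

Begin with the bonds, read from the labelled reaction `[H]/N=[C:9](\[C:3](N)=[CH2:7])[N:1](C)C>>[H]/N=[C:9]1\[C-:3](N)[CH2:7][N+:1]1(C)C`. In the reactant, the dimethylamino nitrogen N1 is attached to the imine carbon C9. C9 carries C3, and C3 bears an amino group and a double bond to the terminal methylene carbon C7. In the product, N1 is joined to C7. N1-C7 forms, and this is the one new bond of the step, while nothing is broken outright. N1, C9, C3 and C7 are then linked in a circle, so the product holds a ring of four atoms. C3-C7 drops to a single bond. As drawn, N1 now has four carbon neighbours and a positive formal charge, and C3 has a negative one. The drawings keep C9-C3 and N1-C9 single on both sides. Which other reactions change the same bonds, and what do their barriers tell about this one?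

First comes the case itself. How does the molecule look at the saddle point? The reacting atoms form a ring of four atoms there, and the saddle point is late. How much energy does it take to reach that point? For what follows, the level is ωB97M-V/def2-TZVP//B3LYP-D3(BJ)/def2-SVP in the gas phase and the energies are given in electronic energy, unless something else is named; a barrier is counted from the minimum at the reactant end of the path. For the closure of N1 onto C7 the calculation finds a barrier of 65.3 kcal/mol in electronic energy above the minimum at the reactant end of the path at ωB97M-V/def2-TZVP//B3LYP-D3(BJ)/def2-SVP in the gas phase. And where does the charge-separated product lie? The step as a whole has a reaction energy of 46.1 kcal/mol in electronic energy between the minima at the two ends of the path at ωB97M-V/def2-TZVP//B3LYP-D3(BJ)/def2-SVP in the gas phase.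

Now the relatives. What makes them one class?

The class is defined by the bonds that form and change their bond order (N1-C7 forms, and C3-C7 and C9-C3 and N1-C9 change their bond order), by one reactant molecule and by the RGD1 data set, computed anew at B3LYP-D3(BJ)/def2-SVP; nothing else is shared by rule. The numbers of the class are counted over 33 of the reactions of this class from the RGD1 data set that we have computed anew, drawn by lot, each with a path of our own that joins its two ends.

Where do their barriers lie? The anchor is a median barrier of the class of 62.9 kcal/mol in electronic energy above the minimum at the reactant end of the path. Toward the bottom of the spread stands a 10th-percentile barrier of the class of 50.2 kcal/mol. The products of these relatives are described by a median reaction energy of the class of 52.7 kcal/mol in electronic energy.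

What does this say for the present molecule when its own result is set aside? Here the class card's estimate of 62.7 kcal/mol for the barrier in electronic energy above the minimum at the reactant end of the path at ωB97M-V/def2-TZVP//B3LYP-D3(BJ)/def2-SVP in the gas phase, made without this reaction, came out 2.6 kcal/mol too low. How reliable is such an estimate across the class? Its record is a mean absolute error of 12.5 kcal/mol for the card's own estimate of the barrier in electronic energy (the median of the other members), each member left out in turn. As a count, for 9% of the members the left-out estimate lies within two kcal/mol of the calculated barrier.

Finally the geometry. How long is the forming bond at the saddle points of the class? The span goes from a 10th-percentile N1-C7 length of 1.74 Å at the transition states of the class to a 90th-percentile N1-C7 length of 1.94 Å. The optimised saddle point of this reaction has N1-C7 at 1.88 Å at the transition state. Against that value, the class card's estimate of 1.84 Å for N1-C7 at the transition state, made without this reaction, came out 0.04 Å too short.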